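`C1CC([CH2:1]/[CH:4]=[CH:10]\[CH:5]=[CH:6]/[CH:11]=[CH2:7])C1>>C1CC(/[CH:1]=[CH:4]/[CH:10]=[CH:5]\[CH:6]=[CH:11]/[CH3:7])C1`

`O=[N+]([O-])c1cccc([CH2:1]/[CH:4]=[CH:10]\[CH:5]=[CH:6]/[CH:11]=[CH2:7])c1>>O=[N+]([O-])c1cccc(/[CH:1]=[CH:4]/[CH:10]=[CH:5]\[CH:6]=[CH:11]/[CH3:7])c1`

Each of the two reactions drawn here, read from left to right, is a [1,7]-sigmatropic hydrogen shift.

Common to the cyclobutyl member and the 3-nitrophenyl member is an open chain of seven carbon atoms, linked in the order C1, C4, C10, C5, C6, C11, C7. In each reactant C1 is a saturated carbon carrying two hydrogens, one of them H1, and C7 is a methylene end. The three double bonds of the chain are C4-C10, C5-C6 and C11-C7. In both reactions H1 passes from one end of the chain to the other: H1-C7 forms and H1-C1 breaks. In the same step C1-C4 rises to a double bond, C10-C5 rises to a double bond and C6-C11 rises to a double bond, while C4-C10 drops to a single bond, C5-C6 drops to a single bond and C11-C7 drops to a single bond. The one group that differs stands directly on C1, the atom that loses H1, in both members. The cyclobutyl group is a saturated ring of four carbon atoms. The 3-nitrophenyl group is a benzene ring of six carbon atoms with a nitro group meta to the ring carbon that joins the chain. Each product is a triene with a methyl group at C7, and its C1 carries the varied group and one hydrogen.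

At 1.0 kcal/mol or less a gap counts as too close to call; one set of geometries, from the gas phase, serves both media; the barriers are given in electronic energy, all of them at B3LYP-D3(BJ)/def2-SVP; a barrier means, for both members, the height above the reactant at its lowest located minimum. The cyclobutyl member's barrier stands at 20.7 kcal/mol and the 3-nitrophenyl member's at 18.1 kcal/mol in the gas phase, a gap of 2.6 kcal/mol with the 3-nitrophenyl member as the lower. The barriers in a conductor-like polarizable continuum model of acetonitrile are 21.3 kcal/mol for the cyclobutyl member and 18.8 kcal/mol for the 3-nitrophenyl member; the 3-nitrophenyl member's is the lower by 2.5 kcal/mol. With the change of medium the cyclobutyl member's barrier moves by +0.6 kcal/mol and the 3-nitrophenyl member's by +0.7 kcal/mol; the 3-nitrophenyl member's barrier less the cyclobutyl member's makes a gap of -2.6 kcal/mol before the change and of -2.5 kcal/mol after, a move of 0.1 kcal/mol. Among 164 counted pairs that 66 reactions of the class form, the sizes of the moves have these medians: 0.5 kcal/mol for a barrier, 0.1 kcal/mol for a gap; for eight of ten gaps the move is 0.5 kcal/mol or less; the order that is called in the gas phase, in 102 pairs, stands in the conductor-like model of acetonitrile in 95, is turned round in none and is too close to call in 7; this pair is one of those counted. Turning to a further pair of the class, the gap in the conductor-like model of acetonitrile is usually found within 0.5 kcal/mol of the gap in the gas phase; a single barrier is another matter: its median move, 0.5 kcal/mol, is at least twice the gap's, 0.1 kcal/mol; these numbers are on the change of medium alone, not on how true the continuum model is. This pair's own move of the gap, 0.1 kcal/mol, lies within the 0.5 kcal/mol that covers eight cases of ten; and the order stands: the lower barrier is the 3-nitrophenyl member's in the gas phase and in the conductor-like model of acetonitrile.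

How often such an estimate holds was counted on some computed cases of the class; for further cases it may hold less often.

With the geometries unchanged, a better level, ωB97M-V/def2-TZVP, gives gas-phase barriers of 26.9 kcal/mol for the cyclobutyl member and 25.1 kcal/mol for the 3-nitrophenyl member.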